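Groups beside the metal first, then your question of what becomes of this chloromethyl ketone when it meets an iridium hydride: `CCSC[C@H]([NH:3]C(C)=O)[C:5](CCl)=[O:1].[IrH+:6]1<-2<-3<-4<-5(<-[c]6([c]5([c]2(C)[c-]3(C)[c]64C)C)C)<-[NH2:7]CC[N:8]1S(C)(=O)=O>>CCSC[C@H]([NH:3]C(C)=O)[C@@H:5](CCl)[OH:1].[Ir+:6]<-1<-2<-3<-45([N:8](CC[NH:7]5)S(=O)(C)=O)<-[c]5(C)[c]1(C)[c-]2([c]3([c]45C)C)C`. At the start Ir6 carries pentamethylcyclopentadienyl and a mesylated ethylenediamine. Arrows in the drawing mark ligand atoms that lend electrons to the metal, and arrows from neighbouring carbons stand together for one side-on hold. The same metal carries the hydrogen H6, N7 carries H7, and N8 carries the sulfonyl group. On the partner, C5 is the ketone carbon, double-bonded to O1 and bearing the chloromethyl group. The carbon next to C5 bears an acetamide nitrogen with its hydrogen H3, along with a chain ending in an ethyl sulfide. The step is the reduction of a carbonyl group by an iridium hydride and the amine bound beside it. In the drawing C5-H6 and O1-H7 form, and Ir6-H6 and N7-H7 break. The end drawing carries an alcohol at C5, with the chloromethyl group still in place. Energies and geometries were produced by a neural network potential, OrbMol v2. The two drawn molecules form one complex at the start and at the end. The whole is neutral, as the charges drawn on the metal and on its ring cancel.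

The drawing leaves several things open. How far has H6 travelled at the top of the path, and has H7 left N7 by then? Does H3 stay beside N8 throughout? What does the whole passage cost?

Follow the metal side along the path. Ir6-H6 is 1.60 Å in the first minimum and 1.89 Å in the transition state. N7-H7 passes from 1.02 Å in the first minimum to 1.08 Å in the transition state. The hydride still bridges metal and carbon at the transition state, nearer to carbon, while the proton is on the move. The angle Ir6-H6-C5 measures 146° in the transition structure, and the angle N7-H7-O1 is 159° at the saddle point. No length is given for O1-H7 at the transition state, where the method is less sure.

Now turn to the carbon and oxygen of the partner. C5-H6 moves from 1.28 Å in the transition state to 1.10 Å in the second minimum. In the second minimum O1-H7 measures 0.99 Å. At the saddle point O1-C5 measures 1.30 Å; it is 1.21 Å in the first minimum and 1.41 Å in the second minimum.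

The chelating nitrogens also travel with the step. Ir6-N7 is 2.15 Å in the first minimum, 2.11 Å at the saddle point and 2.00 Å in the second minimum. Ir6-N8 passes from 2.17 Å in the first minimum to 2.09 Å at the saddle and to 2.00 Å in the second minimum.

Your question about the amide hydrogen has its answer in one line. In the first minimum the distance H3···N8 is 2.1 Å, at the transition state 3.9 Å, in the second minimum 4.5 Å.

That leaves the cost. OrbMol v2 approximates ωB97M-V/def2-TZVPD; a small network trained at that level on like steps corrected the electronic energies. Zero-point energy is left out of the electronic energies, and a hydrogen moves in this step. Gas-phase electronic energy is meant, counted from the first minimum. The step carries an activation barrier of 16.0 kcal/mol. The start is one located arrangement of the partners, in one conformer, which need not be the lowest. The end minus the start comes to -0.1 kcal/mol, and the two count as level. This is a single step of the cycle, from a complex treated as formed.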